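What has to happen to the bonds of this ring, and how far does its barrier depend on the kind of calculation?

The bonds to be made and broken carry their atom labels in the reaction as drawn: `CC(C)c1ccc([CH2:8][c:9]2[n:6][o:4][c:2](=O)[o:7]2)cc1>>CC(C)c1ccc([CH2:8][N:6]=[C:9]=[O:7])cc1.O=[C:2]=[O:4]`. As drawn, from left to right, this step is a loss of carbon dioxide from a dioxazolone to an isocyanate (the Lossen type).

One bond has to be made, C8-N6, and three have to be broken: C8-C9, N6-O4 and C2-O7. To place them, start with the reactant. It is a neutral molecule built on a five-membered ring whose atoms run C9, N6, O4, C2, O7 and back to C9. C2 stands between the ring oxygens O4 and O7 and carries a carbonyl oxygen outside the ring. C9 stands between N6 and O7 and carries the ring's one substituent, the methylene carbon C8. N6 carries no substituent, and N6-O4 is the ring's one nitrogen-oxygen bond. C8 links the five-membered ring to a benzene ring, and that benzene ring has an isopropyl group para to C8.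

Breaking N6-O4 and C2-O7 opens the ring in two places and splits it into two pieces. One piece is C2 with O4 and the carbonyl oxygen: this is carbon dioxide, and O4-C2 rises to a double bond. The other piece holds C9, N6 and O7. C8-C9 is lost and C8-N6 is the new bond, which gives N6 the methylene carbon as its substituent. C9-O7 rises to a double bond, and C9, with no carbon attached, now stands between N6 and O7 in the isocyanate group.

The geometries come from B3LYP-D3(BJ)/def2-SVP; the barriers, electronic energies in the gas phase, count from the reactant at its lowest located minimum. Between B3LYP/def2-SVP and B3LYP-D3(BJ)/def2-SVP this step's barrier moves by -0.5 kcal/mol: from 37.7 kcal/mol to 37.2 kcal/mol. Of its class 213 steps are computed alike: for them that move has a median of -0.3 kcal/mol, and eight of ten lie between -0.6 kcal/mol and -0.2 kcal/mol: this step lies inside that span. The class's median move, -0.3 kcal/mol, is small: what counts on a next step of this class computed alike is the allowance: the barrier at B3LYP/def2-SVP with the median added came within 0.3 kcal/mol of the barrier at B3LYP-D3(BJ)/def2-SVP in eight of ten or more of these steps. For this step the sum is 37.4 kcal/mol and the barrier at B3LYP-D3(BJ)/def2-SVP 37.2 kcal/mol: 0.2 kcal/mol apart, within the allowance; with nothing added the two barriers lie 0.5 kcal/mol apart; this step is itself among the 213 steps counted.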